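Which bonds change in `CO[C:7]1=[CH:3][CH2:8][O:5][S@:2](=O)[CH2:9]1>>CO[C:7]([CH:3]=[CH2:8])=[CH2:9].O=[S:2]=[O:5]`, and how high is the barrier of this step?

Start with the groups on the atoms that react in `CO[C:7]1=[CH:3][CH2:8][O:5][S@:2](=O)[CH2:9]1`. C7 carries a methoxy group, the one substituent on a ring carbon. C3, its neighbour across the ring double bond, holds a single hydrogen. C8 and C9 are both methylene carbons: C8 stands between C3 and O5, and C9 stands between S2 and C7. S2 carries an exocyclic oxygen beside its ring bonds to O5 and C9, and it is drawn as a stereocentre.

As drawn, from left to right, this step is a retro-hetero-Diels-Alder loss of sulfur dioxide from a sultine to a diene.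

Now walk round the ring as drawn. It has six atoms, C7, C3, C8, O5, S2 and C9, and its one carbon-carbon double bond lies between C7 and C3. Two ring bonds break, C9-S2 and C8-O5, and these are the two links between the methylene carbons and the sulfur-oxygen unit. Every other change is a change of order between atoms that are bonded in the ring already. C7-C3 drops to a single bond. C9-C7 rises to a double bond, and C3-C8 rises to a double bond. The four carbons now make up the open chain of the diene `[CH2:8]=[CH:3][C:7](=[CH2:9])OC`, with methylene ends at C9 and C8, the methoxy group on C7 and the hydrogen on C3. O5-S2 rises to a double bond, and S2 leaves with its two oxygens as `O=S=O`.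

Geometries from B3LYP-D3(BJ)/def2-SVP; on them electronic energies in the gas phase, barriers from the reactant at its lowest located minimum.

This step's barrier is 22.5 kcal/mol at M06-2X/def2-TZVP and 21.4 kcal/mol at ωB97M-V/def2-TZVP: it moves by -1.1 kcal/mol.

The class's own record, 82 steps computed alike: a median move of -0.1 kcal/mol, eight of ten from -0.9 kcal/mol to +0.4 kcal/mol: this step lies under the lower end of that span.

A small median move, -0.1 kcal/mol: what counts on a next step of this class computed alike is the allowance, 0.8 kcal/mol around the barrier at M06-2X/def2-TZVP with the median added: it held in eight of ten or more of these steps.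

This step's own sum, 22.4 kcal/mol, misses its barrier at ωB97M-V/def2-TZVP by 1.0 kcal/mol: more than the allowance; taken as it is, the barrier at M06-2X/def2-TZVP misses that at ωB97M-V/def2-TZVP by 1.1 kcal/mol; this step is one of the 82 steps counted.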